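Exam question: which bonds have to be made and broken in `[CH:6]#[N+:7][S-:8].CC(=O)O[C:2]1=[CH:3]CCCC1>>CC(=O)O[C@:2]12CCCC[C@H:3]1[S:8][N:7]=[CH:6]2`, and what does the calculation give for this step?

Two bonds have to be made, C6-C2 and S8-C3, and none has to be broken outright: C6-N7 drops to a double bond and C2-C3 drops to a single bond. C6 and S8 are the two ends of the chain of C6, N7 and S8, and C2 and C3 are the two doubly bonded carbons of the ring. The step drawn here, read from left to right, is a 1,3-dipolar cycloaddition of a nitrile sulfide to an alkene.

In the left-hand partner, C6 carries one hydrogen and a triple bond to N7, N7 bears the formal positive charge, and S8 is the terminal atom with the formal negative charge. The other partner is a cyclohexene with an acetate group attached through its ester oxygen: C2 bears that oxygen, C3 bears one hydrogen, and the rest of the ring is methylene carbons. The product is a neutral fused bicycle, a six-membered carbocycle sharing one edge with a five-membered ring that holds one sulfur and one nitrogen. The shared edge is C2-C3. C2 now has the ester oxygen, C3, C6 and a ring methylene carbon as its neighbours, and C3 has S8, C2, a ring methylene carbon and its hydrogen. Both C2 and C3 are drawn as stereocentres with a defined configuration.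

The comparison is of electronic energies in the gas phase; by reaction energy is meant the difference between the separate, relaxed molecules of the two sides; one set of geometries, optimised at B3LYP-D3(BJ)/def2-SVP, serves both levels. For this step the calculation gives a reaction energy of -35.4 kcal/mol at B3LYP/def2-SVP and of -44.9 kcal/mol at B3LYP-D3(BJ)/def2-SVP, a shift of -9.5 kcal/mol. Within the class, over 792 counted steps, the median shift is -10.1 kcal/mol and eight of ten fall between -11.9 kcal/mol and -8.1 kcal/mol; this step, one of those counted, lies inside that span. Given a further step of the class, its reaction energy at B3LYP/def2-SVP less 10.1 kcal/mol stands for the one at B3LYP-D3(BJ)/def2-SVP, with a margin of 2.0 kcal/mol (how far that span reaches from its median); what the margin covers is the shift's spread among the counted steps, not the error of either level. Applied to this step, the rule turns -35.4 kcal/mol into -45.5 kcal/mol (less 10.1 kcal/mol); the value computed at B3LYP-D3(BJ)/def2-SVP is -44.9 kcal/mol; the two values lie 0.6 kcal/mol apart, inside the margin. B3LYP-D3(BJ)/def2-SVP puts this step's reaction energy too high: on the same geometries ωB97M-V/def2-TZVP gives -52.2 kcal/mol.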